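`C/[N+:5]([O-:9])=[CH:1]/c1ccc(Cl)cc1.C[C:8]#[C:4]CO`

C1 carries a para-chlorophenyl ring and one hydrogen, and it is double-bonded to N5. N5 also carries a methyl group and O9, with a positive formal charge on N5 and a negative one on O9. In the other molecule C4 and C8 are joined by a triple bond; C8 carries a methyl group and C4 a hydroxymethyl group. The step as drawn is `C/[N+:5]([O-:9])=[CH:1]/c1ccc(Cl)cc1.C[C:8]#[C:4]CO>>C[N:5]1[O:9][C:8](C)=[C:4](CO)[C@H:1]1c1ccc(Cl)cc1`. The step drawn here, read from left to right, is a 1,3-dipolar cycloaddition of a nitrone to an alkyne. Reading the product side, C1-C4 and O9-C8 are the new bonds, and C1-N5 drops to a single bond. C4 and C8 end up joined by a double bond. The product holds a ring of five atoms.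

Before any calculation the forecaster reasoned from the structures alone that neither group on the alkyne would activate it strongly. It expected that bending the linear alkyne at the transition state would cost real energy. The forecaster reasoned that two pi bonds would become two sigma bonds and that the step should release energy. It expected the weak nitrogen-oxygen single bond and the lost conjugation of the nitrone with the aryl ring to limit that release.

Now the energies. Unless something else is named, an energy here is an electronic energy at ωB97M-V/def2-TZVP on geometries from B3LYP-D3(BJ)/def2-SVP in the gas phase and a barrier is counted from the separated molecules. This step has a barrier of 14.6 kcal/mol at ωB97M-V/def2-TZVP//B3LYP-D3(BJ)/def2-SVP in the gas phase, in electronic energy, above the separated molecules. As to the height of that climb, the blind forecast of 19.0 kcal/mol for the barrier in electronic energy above the separated molecules at ωB97M-V/def2-TZVP//B3LYP-D3(BJ)/def2-SVP in the gas phase came out 4.4 kcal/mol too high.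

The count can also start at the complex of the two partners, the minimum at the reactant end of the path. That start gives a barrier of 20.9 kcal/mol at ωB97M-V/def2-TZVP//B3LYP-D3(BJ)/def2-SVP in the gas phase, in electronic energy, above the complex of the two partners. The gap between the two starting points comes next. Counted from the complex of the two partners the barrier in electronic energy at B3LYP-D3(BJ)/def2-SVP in the gas phase is 8.5 kcal/mol higher than counted from the separated molecules. Keep basis-set superposition in mind: with a double-zeta basis, partners that sit close use each other's basis functions, so the complex and the saddle point both come out a few kcal/mol too low relative to the separated molecules.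

Now keep the geometries and change the method. With the saddle point and the minima on both sides kept as optimised at B3LYP-D3(BJ)/def2-SVP, the barrier in electronic energy above the separated molecules in the gas phase comes to 10.4 kcal/mol at B3LYP-D3(BJ)/def2-SVP, 19.4 kcal/mol at B3LYP/6-31G(d), 15.5 kcal/mol at B3LYP-D3(BJ)/def2-TZVP, 12.8 kcal/mol at ωB97X-D/def2-SVP and 14.6 kcal/mol at ωB97M-V/def2-TZVP. Read as shifts, going from B3LYP-D3(BJ)/def2-SVP to B3LYP/6-31G(d)//B3LYP-D3(BJ)/def2-SVP, in electronic energy in the gas phase, raises the barrier, counted from the separated molecules, by 9.0 kcal/mol. In the same way, going from B3LYP-D3(BJ)/def2-SVP to B3LYP-D3(BJ)/def2-TZVP//B3LYP-D3(BJ)/def2-SVP, in electronic energy in the gas phase, raises the barrier, counted from the separated molecules, by 5.1 kcal/mol. The third shift is of another kind of functional: going from B3LYP-D3(BJ)/def2-SVP to ωB97X-D/def2-SVP//B3LYP-D3(BJ)/def2-SVP, in electronic energy in the gas phase, raises the barrier, counted from the separated molecules, by 2.4 kcal/mol.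

Last come the surroundings of the molecules. For one solvent, at B3LYP-D3(BJ)/def2-SVP, in electronic energy, a conductor-like polarizable continuum model of toluene in place of the gas phase raises the barrier, counted from the separated molecules, by 2.0 kcal/mol, and at B3LYP-D3(BJ)/def2-SVP, in electronic energy, the SMD (solvation model based on density) continuum model of toluene in place of the gas phase raises the barrier, counted from the separated molecules, by 3.1 kcal/mol. For the second solvent, at B3LYP-D3(BJ)/def2-SVP, in electronic energy, a conductor-like polarizable continuum model of acetonitrile in place of the gas phase raises the barrier, counted from the separated molecules, by 3.6 kcal/mol, and at B3LYP-D3(BJ)/def2-SVP, in electronic energy, the SMD (solvation model based on density) continuum model of acetonitrile in place of the gas phase raises the barrier, counted from the separated molecules, by 4.1 kcal/mol.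

The product end remains. The step ends with a -41.4 kcal/mol reaction energy at ωB97M-V/def2-TZVP//B3LYP-D3(BJ)/def2-SVP in the gas phase, in electronic energy, between the minima at the two ends of the path. The geometry's own method gives a -36.5 kcal/mol reaction energy at B3LYP-D3(BJ)/def2-SVP in the gas phase, in electronic energy, between the minima at the two ends of the path. The free molecules show a -49.0 kcal/mol reaction energy at ωB97M-V/def2-TZVP//B3LYP-D3(BJ)/def2-SVP in the gas phase, in electronic energy, between the separate, relaxed molecules of the two sides. The blind forecast of -38.0 kcal/mol for the reaction energy in electronic energy between the separate, relaxed molecules of the two sides at ωB97M-V/def2-TZVP//B3LYP-D3(BJ)/def2-SVP in the gas phase came out 11.0 kcal/mol too high.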